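`C#[C:3][NH:8][C:9](N)=[O:2]`

Four atoms make up the ring at the saddle point of this step: C3, N8, C9 and O2. The starting material `C#[C:3][NH:8][C:9](N)=[O:2]` carries an ethynyl group on N8, and N8 is joined to the carbonyl carbon C9, which also holds an amino group and the oxygen O2. In the product `[H]/[N:8]=[C:9](\N)[O:2][C:3]#C` the ethynyl group sits on oxygen. Reading the two drawings side by side, the C3-O2 bond forms and the N8-C3 bond breaks. N8-C9 rises to a double bond, and C9-O2 drops to a single bond. The hydrogen on N8 stays where it is, and so does the amino group on C9. The whole step is the shift of one alkynyl carbon from nitrogen across to the neighbouring oxygen.

The saddle point and the minima on either side of it were optimised at B3LYP-D3(BJ)/def2-SVP in the gas phase. The other levels are single points on those structures. For a chemist who wants to quote a barrier for this shift, three questions are open. How high is the climb from the reactant minimum? What does each of the other levels make of that climb? And what do they say about the energy of the product against the reactant?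

A word on conventions comes before any energy: energies are given in electronic energy at B3LYP-D3(BJ)/def2-SVP in the gas phase, unless something else is named, and a barrier is counted from the minimum at the reactant end of the path.

For the climb itself, keeping the structures of the saddle point and of the minima on both sides as B3LYP-D3(BJ)/def2-SVP gave them, the barrier in electronic energy above the minimum at the reactant end of the path in the gas phase is 66.0 kcal/mol at B3LYP-D3(BJ)/def2-SVP, 65.7 kcal/mol at B3LYP/def2-SVP, 66.9 kcal/mol at M06-2X/def2-TZVP and 64.8 kcal/mol at ωB97M-V/def2-TZVP.

Next the reaction energies, taken in the same order of levels. At the geometry's own level the rearrangement comes with a reaction energy of 28.9 kcal/mol in electronic energy between the minima at the two ends of the path at B3LYP-D3(BJ)/def2-SVP in the gas phase. Leaving out the dispersion correction, the single points return a reaction energy of 28.8 kcal/mol in electronic energy between the minima at the two ends of the path at B3LYP/def2-SVP//B3LYP-D3(BJ)/def2-SVP in the gas phase. The third level in the series assigns the step a reaction energy of 26.3 kcal/mol in electronic energy between the minima at the two ends of the path at M06-2X/def2-TZVP//B3LYP-D3(BJ)/def2-SVP in the gas phase. The fourth yields a reaction energy of 27.4 kcal/mol in electronic energy between the minima at the two ends of the path at ωB97M-V/def2-TZVP//B3LYP-D3(BJ)/def2-SVP in the gas phase.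

That leaves the shifts of the barrier against the geometry's own level, one level at a time. To begin, going from B3LYP-D3(BJ)/def2-SVP to B3LYP/def2-SVP//B3LYP-D3(BJ)/def2-SVP, in electronic energy in the gas phase, moves the barrier, counted from the minimum at the reactant end of the path, by 0.3 kcal/mol, which counts as about the same. Then, going from B3LYP-D3(BJ)/def2-SVP to M06-2X/def2-TZVP//B3LYP-D3(BJ)/def2-SVP, in electronic energy in the gas phase, moves the barrier, counted from the minimum at the reactant end of the path, by 1.0 kcal/mol, which counts as about the same. Finally, going from B3LYP-D3(BJ)/def2-SVP to ωB97M-V/def2-TZVP//B3LYP-D3(BJ)/def2-SVP, in electronic energy in the gas phase, lowers the barrier, counted from the minimum at the reactant end of the path, by 1.2 kcal/mol.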